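The reactant `[H]/N=C(\[C:9]#[N:8])N[CH2:6]C` carries three groups on one central carbon: an imine nitrogen with its hydrogen, a cyano group made of C9 and N8, and an amine nitrogen that bears an ethyl group. C6 is the methylene carbon of that ethyl group; it is bonded to the amine nitrogen, to a methyl group and to two hydrogens, one of which is H6. N8 is the terminal atom of the cyano group and has no hydrogen. With labels the step reads `[H]/N=C(/N[CH2:6]C)[C:9]#[N:8]>>C[C@H:6]1NC([NH-])=[C+:9][NH:8]1`. In the product, the former H6 sits on N8, and N8 is joined to C6, so a five-membered ring is drawn that contains C6, the amine nitrogen, the central carbon, C9 and N8. The drawn product has a formal positive charge on C9 and a formal negative charge on the exocyclic nitrogen. Two bonds form, N8-H6 and C6-N8, and one bond, C6-H6, breaks. C6, H6 and N8 make up a three-membered ring at the transition state.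

From the structures alone, a forecaster expected a product with separated charges to be poorly stabilised without a surrounding medium. The forecaster reasoned that the product should therefore lie high and that the transition state would come late. It reasoned that the hydrogen would have to migrate within a tight three-centre arrangement while the cyano group bends. The forecaster thought that the methyl group on C6 would give little help to the positive character developing there, and it expected a very high barrier on that account. On the sequence, the forecaster pictured the heavy-atom contact as the event that would bring the two ends together. It expected the ring to close first and the hydrogen to leave C6 for N8 only afterwards. The forecaster concluded that the path would pass one saddle point but would run in two stages.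

Following the path calls for two conventions. For the energies, the level is B3LYP-D3(BJ)/def2-SVP in the gas phase and the energies are given in electronic energy, unless something else is named; a barrier is counted from the minimum at the reactant end of the path. For the bonds, the bond orders are of Wiberg's kind, in the IAO basis.

What matters at the top of the path is where H6 stands between C6 and N8 and how close N8 has come to C6. In the calculation, at 48% of the stretch of the path in which the bonds change the electronic energy at B3LYP-D3(BJ)/def2-SVP in the gas phase is 80.6 kcal/mol above the minimum at the reactant end of the path, with N8-H6 at 1.01 Å (bond order 0.85), C6-N8 at 2.31 Å (0.36), C6-H6 at 2.19 Å (0.03). This point is the saddle point itself: the transition state comes at 48% of the stretch of the path in which the bonds change. The blind forecast that the transition state would be late holds: judged by how far the bond changes have come, the transition state is late.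

The height of the climb comes next. The path's own level yields a barrier in electronic energy above the minimum at the reactant end of the path at B3LYP-D3(BJ)/def2-SVP in the gas phase that comes to 80.6 kcal/mol. A single-point energy on the same geometries leads to a barrier in electronic energy above the minimum at the reactant end of the path at ωB97M-V/def2-TZVP//B3LYP-D3(BJ)/def2-SVP in the gas phase that comes to 89.2 kcal/mol. On the height, the blind forecast of 72.0 kcal/mol for the barrier in electronic energy above the minimum at the reactant end of the path at B3LYP-D3(BJ)/def2-SVP in the gas phase lies 8.6 kcal/mol under the calculated value.

Which of the three bonds has the greatest share of its change still to come at the saddle point? Among the bonds at C6, at the transition state, C6-N8 is less advanced than C6-H6. The midpoints of change locate this along the path: C6-H6 reaches half of its change at 28% of the stretch of the path in which the bonds change, whereas C6-N8 reaches half of its change at 67% of that stretch. As to the sequence, the blind forecast that C6-N8 would change before C6-H6 along the path does not hold: along the path C6-N8 lags behind C6-H6.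

Beyond the saddle point the distance to watch is the one between C6 and N8, which has to become a ring bond. On the way to the product, at 75% of the stretch of the path in which the bonds change the electronic energy at B3LYP-D3(BJ)/def2-SVP in the gas phase is 53.9 kcal/mol above the minimum at the reactant end of the path, with N8-H6 at 1.01 Å (bond order 0.89), C6-N8 at 2.03 Å (0.51), C6-H6 at 2.77 Å (0.00). What remains is the overall form of the path. The blind forecast that the path would run in two stages holds: the path runs in two stages through a single transition state, with no minimum between them.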